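A thiophene ring and a methyl group flank the reacting atoms in `c1csc([C:3]#[CH:6])c1.C[S:5][OH:4]>>C[S@@:5](/[CH:6]=[CH:3]/c1cccs1)=[O:4]`. C3, the inner carbon of the alkyne, bears the thiophene ring, attached through the ring carbon next to the ring sulfur, and C6, the end carbon, bears one hydrogen. As drawn, from left to right, this step is a syn addition of a sulfenic acid to an alkyne over five centres, giving the vinyl sulfoxide. The first molecule is a terminal alkyne, with its triple bond between C3 and C6. The second is methanesulfenic acid, in which S5 bears the methyl group and is singly bonded to O4, and O4 carries H4. Two bonds form in the step: C3-H4 joins the acidic hydrogen to the inner alkyne carbon, and C6-S5 joins the sulfur to the end carbon. One bond breaks, O4-H4. The product has a carbon-carbon double bond in place of the triple bond, and its sulfur-oxygen bond is drawn double. C3 now bears the thiophene ring and the former H4, while C6 bears S5 and its hydrogen. S5 is drawn as a stereocentre, and the thiophene ring and S5 are drawn trans across the new double bond.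

Measured from the separated molecules, the two barriers share one level, B3LYP-D3(BJ)/def2-SVP, which also gave geometries and harmonic frequencies; each gas counts as ideal, 1 atm, 298.15 K; in this class two molecules meet at the saddle point. From electronic to Gibbs free energy a barrier adds three changes: zero-point energy, thermal enthalpy, and entropy times minus the temperature. In electronic energy the barrier is 7.4 kcal/mol, in free energy 18.6 kcal/mol: this step's correction comes to +11.2 kcal/mol. +12.7 kcal/mol is the entropy term by itself: where two molecules moved and turned freely, one unit does so at the saddle point, and the rest has become vibration. The median of the corrections over 338 counted steps of this class is +10.7 kcal/mol; between +9.4 kcal/mol and +12.2 kcal/mol lie four of five; the step told here lies inside that range. Add 10.7 kcal/mol to a further step's electronic barrier to estimate its barrier in free energy; of the class's counted steps at least four in five lay within the margin, 1.5 kcal/mol. Checked on this step itself: 18.1 kcal/mol from the rule, 18.6 kcal/mol from the calculation, a distance of 0.5 kcal/mol, inside the margin.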